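Question: in a chain of two computed steps that begins with an alkyne and a secondary amine and closes with a four-membered ring of single bonds, which bonds change in each step, how far has each come at its saddle point, and how high do the saddle points lie?

Answer. The first side holds two molecules. `CC#CC` is an alkyne with one methyl group on each carbon of its triple bond. With labels it reads `C[C:6]#[C:5]C`, and the two carbons of the triple bond are C5 and C6. `CNC` is an amine whose nitrogen bears two methyl groups and one hydrogen. With labels it reads `C[NH:9][CH3:8]`: the nitrogen is N9, its hydrogen is H9, one methyl carbon is C8, and H8 is one of the three hydrogens on C8. The methyl group on N9 that has no label takes no part, and neither do the two methyl groups of the alkyne. On what the opening step changes: in step 1 H8-C6 and H9-C5 form and C8-H8 and N9-H9 break. In the reactants H9 is bonded to N9 and H8 to C8; in the products the former H9 is bonded to C5 and the former H8 to C6. N9 and C8 are neighbours in the amine, and C5 and C6 are neighbours in the alkyne. At the saddle point the reacting atoms C5, H9, N9, C8, H8 and C6 form a ring of six atoms.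

How far has each of the four bonds to hydrogen come in that picture? On the terms used from here on: bond orders are Wiberg bond orders in the IAO basis and charges are IAO charges, at B3LYP-D3(BJ)/def2-SVP on the data set's geometries. The optimised saddle point has lengths of 1.36 Å for H8-C6 and 1.47 Å for H9-C5 and 1.36 Å for C8-H8 and 1.20 Å for N9-H9 at the saddle point of step 1. For the two forming bonds the calculation finds an H8-C6 bond order of 0.45 and an H9-C5 bond order of 0.34. The two breaking bonds come out with a C8-H8 bond order of 0.49 and an N9-H9 bond order of 0.57. And the two bonds between the heavy atoms of the ring? For these the computed values are a C8-N9 bond order of 1.31 and a C5-C6 bond order of 2.24.

The product side is two molecules, `C=NC` and `C/C=C\C`. In `C[N:9]=[CH2:8]` N9 bears one methyl group and no hydrogen, and C8 is a methylene end. Between the two sides C8-N9 rises to a double bond, which makes this molecule an imine. In `C/[CH:6]=[CH:5]\C` C5 bears the former H9 and a methyl group, and C6 bears the former H8 and a methyl group. The bond between these two carbons, drawn triple in the alkyne, is drawn double here. The slashes of the drawing put the two methyl groups on one side of the double bond: this is the cis alkene.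

Which of several like atoms carries a label into the next step is our convention, no finding; otherwise an atom keeps its label throughout.

The second step has the imine and the alkene as its reactants, each with one double bond. On its bond changes: in step 2 C8-C6 and N9-C5 form. The imine carbon bonds to one alkene carbon, and the imine nitrogen bonds to the neighbouring alkene carbon. At the saddle point the reacting atoms C8, C6, C5 and N9 form a ring of four atoms. Which of the two new bonds has come further there? The optimised geometry shows lengths of 1.99 Å for C8-C6 and 2.13 Å for N9-C5 at the saddle point of step 2. Computed on that geometry are a C8-C6 bond order of 0.43 and an N9-C5 bond order of 0.31. The remaining two bonds of the ring come out with a C5-C6 bond order of 1.20 and a C8-N9 bond order of 1.28.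

The product is one molecule, `CC1CN(C)C1C`, with labels `C[CH:6]1[CH:5](C)[N:9](C)[CH2:8]1`. Its ring has four members, one nitrogen and three carbons, and all four ring bonds are drawn single. Between the sides of this step C5-C6 drops to a single bond, and C8-N9 drops to a single bond. By the labels, N9 bears a methyl group, C8 is a ring methylene, C6 bears a methyl group and the former H8, and C5 bears a methyl group and the former H9. The drawing of the ring carries no stereo marks. From the first structure to the last, by the labels: H8-C6, H9-C5, C8-C6 and N9-C5 are there at the end and were not at the start; C8-H8 and N9-H9 were there at the start and are not at the end.

Now the energies.

At B3LYP-D3/TZVP in the gas phase, all energies are electronic energies, without zero-point or thermal corrections; a barrier counts from the side before its step, each molecule optimised on its own. The energies are the RGD1 data set's own, at B3LYP-D3/TZVP; the set tied each saddle point to its reaction by a trained classifier and reports no path followed from any of them at a DFT level; bond orders and charges are ours, at B3LYP-D3(BJ)/def2-SVP on its geometries. The numbers do not say that a molecule would take this road: the data set holds each step as an entry of its own, and the joining is ours: one entry's product side is the next entry's reactant side, and its energies in the two entries agree within 0.05 kcal/mol. The profile in kcal/mol, heights counted from the starting molecules: step 1, a barrier of 40.9 to a saddle point at 40.9, products at -13.8; step 2, a barrier of 68.1 to a saddle point at 54.3, product at -25.0.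

From the imine and the alkene two directions can be set side by side: the way on from the products of step 1, 68.1 kcal/mol to get over step 2's saddle point, is higher than the way back, 54.6 kcal/mol to get over step 1's. On the closing side of this road: this chain ends 25.0 kcal/mol below the starting molecules. For the second saddle point: step 2's barrier, 68.1 kcal/mol, is counted from the products of step 1, which lie 13.8 kcal/mol below the starting molecules: so the saddle point of step 2 lies 54.3 kcal/mol above the starting molecules. On the top of this road: no point of this chain lies higher than the saddle point of step 2, 54.3 kcal/mol above the starting molecules. On the two steps set side by side: step 2 has the largest barrier, 68.1 kcal/mol, which is also the largest rise to any later saddle point: judged by electronic energy, it is the slowest step of this chain.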